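`CC[C:1]#[N+:2][CH2-:8].CS[CH:3]=[CH2:4]`

An ethyl group sits on C1, the carbon at one end of the three-atom chain C1, N2, C8 in `CC[C:1]#[N+:2][CH2-:8]`, and this ethyl group is the one substituent on that chain. C1 is joined to N2 by a triple bond, N2 carries a formal positive charge, and C8 is a methylene end with two hydrogens and a formal negative charge. The partner is methyl vinyl sulfide, `CS[CH:3]=[CH2:4]`. Its methylthio group stands on C3, the inner carbon of the double bond, where sulfur links C3 to the methyl group; C3 also carries one hydrogen. C4, the outer carbon of that double bond, is a methylene end with two hydrogens and bears no substituent. The whole change is written `CC[C:1]#[N+:2][CH2-:8].CS[CH:3]=[CH2:4]>>CC[C:1]1=[N:2][CH2:8][CH2:4][C@H:3]1SC`. In this one step C1-C3 forms between the two substituted carbons, C8-C4 forms between the two methylene ends, and C3-C4 drops to a single bond. The product, `CC[C:1]1=[N:2][CH2:8][CH2:4][C@H:3]1SC`, is a cyclic imine with a five-membered ring of four carbons and one nitrogen. Read round the ring, its atoms run N2, C8, C4, C3, C1, and a double bond joins C1 back to N2. The ethyl group stays on C1, which is now the imine carbon of the ring. The methylthio group stays on C3, which is now a saturated ring carbon next to C1 and a stereocentre, drawn with one configuration. C8 and C4 are two neighbouring ring methylene groups, with C8 bonded to N2. The two substituents therefore stand on adjacent ring carbons, and the product is drawn neutral, with formal charges on none of its atoms.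

For this reaction's class there is a card, counted over 36 reactions that we computed ourselves; as drawn, each is a 1,3-dipolar cycloaddition of a nitrile ylide to an alkene, and each has a path that joins its two ends; all of them are computed here along the path that bonds the substituted carbon of the alkene to the nitrile carbon of the dipole, and pair a nitrile ylide with a 1,1-disubstituted alkene or a monosubstituted alkene. At ωB97M-V/def2-TZVP//B3LYP-D3(BJ)/def2-SVP in the gas phase, all energies are electronic; a barrier counts from the separated molecules. On the card the middle eight tenths of the barriers run from 0.2 kcal/mol to 10.2 kcal/mol, around a median of 4.7 kcal/mol. The card's test on itself: each member is left out in turn and given the median of the others; the mean absolute error is 3.7 kcal/mol, and 22% of the estimates lie within two kcal/mol. This reaction's own estimate, made without it, is 4.6 kcal/mol. The barrier from the calculation itself is 7.4 kcal/mol. That lies inside the span of the card's middle eight tenths. The estimate missed by 2.8 kcal/mol, too low; that is smaller than the card's mean error of 3.7 kcal/mol. At the saddle point, C1-C3 measures 2.39 Å to 2.56 Å in eight of ten of the card's reactions, 2.48 Å by the card's estimate and 2.39 Å in the calculation; C8-C4 measures 2.36 Å to 2.51 Å in eight of ten of the card's reactions, 2.44 Å by the card's estimate and 2.52 Å in the calculation. Judged by how far the bond changes have come, the transition state is early.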